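The forecaster thought of a ring at first sight of the two structures. The reaction as drawn is `C[CH2:7][OH:5].COc1cccc([C:8](C(F)(F)F)=[O:6])c1>>C[CH:7]=[O:5].COc1cccc([C@H:8](C(F)(F)F)[OH:6])c1`. As drawn, from left to right, this step is an uncatalysed transfer of two hydrogens from an alcohol to a carbonyl group. Partner A is `C[CH2:7][OH:5]`, which bears H7, O5, C7 and H5, and partner B is `COc1cccc([C:8](=[O:6])C(F)(F)F)c1`, which bears O6 and C8. Partner A carries a methyl group on C7, and C7 also holds O5, with H5 on that oxygen and H7 on the carbon. In partner B, C8 is double-bonded to O6 and also carries a trifluoromethyl group and an aryl ring with a methoxy group. Reading the two sides of the arrow, H7 passes from C7 to C8 and H5 passes from O5 to O6. H7-C8 and H5-O6 form, and H7-C7 and O5-H5 break. C7-O5 gains double-bond character, and C8-O6 drops to a single bond.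

The forecaster pictured all of this as one double shift around a ring of C7, H7, C8, O6, H5 and O5. It reasoned that H7 would travel as a hydride-like hydrogen and that H5 would travel as a proton-like one. The forecaster argued that the trifluoromethyl group would strongly withdraw electron density from C8, and that C8 would then accept hydride willingly. It reasoned that O6 would become a poorer base. The aryl ring with its methoxy group was thought to oppose this pull in part without overriding it. The methyl group on C7 was thought to add some hydride-donating ability. The forecaster argued that two strong bonds would have to break with no metal or acid to organise the ring. It concluded that the activated ketone would lower the barrier of such a double transfer. The forecaster expected H5 to stand a bit past its midpoint at the transition state, with O5-H5 somewhat stretched and H5-O6 partly made. It judged the step roughly thermoneutral to mildly exothermic, and it concluded that the transition state should be central.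

Turning to the calculation, the optimised saddle point has a single imaginary frequency of 1445i cm-1. The optimised geometry places H5 between O5 and O6. Toward O6, the path ends with H5-O6 at 0.98 Å at the product end of the path and passes through H5-O6 at 1.22 Å at the transition state. The forecast of 1.30 Å for H5-O6 came out 0.08 Å too long, which counts as a hit. Toward O5, the path opens with O5-H5 at 0.97 Å at the reactant end of the path and arrives at O5-H5 at 1.17 Å at the transition state. The forecast of 1.15 Å for O5-H5 came out 0.02 Å too short, which counts as a hit. H7 lies between C7 and C8. The structure has H7-C7 at 1.35 Å and H7-C8 at 1.33 Å. For comparison, the path has H7-C7 at 1.11 Å at the reactant end of the path and H7-C8 at 1.11 Å at the product end of the path.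

Lengths alone leave open how far each bond has come. Charges are IAO charges and bond orders are Wiberg bond orders in the IAO basis, at B3LYP-D3(BJ)/def2-SVP. The bond order of H7-C8 at the transition state, 0.47, is larger than that of H5-O6, 0.41, and the bond order of H7-C7 at the transition state, 0.44, and that of O5-H5, 0.46, are about the same. The two carbon-oxygen bonds appear as C7-O5 with a bond order of 1.31 at the transition state and C8-O6 with a bond order of 1.29. The four forming and breaking bonds have made 51% of their change in bond order on average. H7-C8, H5-O6, H7-C7 and O5-H5 are about equally far along at the transition state. Along the path the bonds change in one stage, and along the path H7-C8 and H5-O6 change together. On the position of the saddle point: the blind forecast that the transition state would be central holds: the transition state is central.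

In charge, partner A has given up 0.27 e of charge at the transition state, and partner B has taken up 0.27 e of charge at the transition state.

Energy comes next. The setting, unless another is named: electronic energy, ωB97M-V/def2-TZVP//B3LYP-D3(BJ)/def2-SVP, the gas phase, with a barrier measured from the complex of the two partners. The step as a whole comes out with a -8.2 kcal/mol reaction energy at ωB97M-V/def2-TZVP//B3LYP-D3(BJ)/def2-SVP in the gas phase, in electronic energy, between the minima at the two ends of the path. Split into its two distorted partners, the saddle point gives a balance in which the 45.2 kcal/mol of electronic energy to distort partner A, the 15.3 kcal/mol of electronic energy to distort partner B and the electronic interaction energy of -43.0 kcal/mol between them add up to the barrier of 17.5 kcal/mol in electronic energy above the separated molecules at B3LYP-D3(BJ)/def2-SVP in the gas phase. The climb from the complex comes out as a 31.6 kcal/mol barrier at ωB97M-V/def2-TZVP//B3LYP-D3(BJ)/def2-SVP in the gas phase, in electronic energy, above the complex of the two partners. The blind forecast of 32.0 kcal/mol for the barrier in electronic energy above the complex of the two partners at ωB97M-V/def2-TZVP//B3LYP-D3(BJ)/def2-SVP in the gas phase came out 0.4 kcal/mol too high, which counts as a hit.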